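The bonds to be made and broken are read off the labels in `CC[N:2](/[CH:7]=[N:4]/C(F)(F)F)[C:5](C)=O>>CC/[N:2]=[CH:7]/[N:4](C(F)(F)F)[C:5](C)=O`. C5-N4 forms. C5-N2 breaks. As drawn, from left to right, this step is a 1,3-shift of an acyl group between the two nitrogens of an amidine.

What stands on the two nitrogens at the start? N2 carries an ethyl group, bound through its methylene carbon, and an acetyl group, whose carbonyl carbon is C5. C5 also bears a methyl group and the carbonyl oxygen. N4 carries a trifluoromethyl group and is double-bonded to C7. C7 lies between the two nitrogens and bears one hydrogen.

Where does the acetyl group go? C5 passes from N2 to N4, across the chain of N2, C7 and N4.

What happens to the bonds of the amidine? N2-C7 rises to a double bond. C7-N4 drops to a single bond.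

What does the product look like? N2 has the ethyl group and the double bond to C7. N4 has three single bonds: to C7, to C5 and to the carbon of the trifluoromethyl group.

The level is B3LYP-D3(BJ)/def2-SVP throughout, and the kind of energy is electronic; the zero of every barrier is the reactant at its lowest located minimum; the structures are the gas-phase ones throughout, and a solvent model is laid on them in single-point calculations.

This step's barrier stands at 41.9 kcal/mol in the gas phase and at 42.3 kcal/mol in a conductor-like polarizable continuum model of toluene; that makes a shift of +0.4 kcal/mol.

Looking at all 86 counted steps of this class, this change of medium moves the barrier by -1.1 kcal/mol in the median; -2.0 kcal/mol to -0.4 kcal/mol covers eight of ten steps; this step is one of the counted; it lies above that span.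

For a further step that belongs to this class, the barrier in the conductor-like model of toluene is estimated as the one in the gas phase less 1.1 kcal/mol; the margin on that is 0.9 kcal/mol, the farthest that the span runs from its median; the margin speaks of the shift alone and leaves open whether the continuum model is right; more than half of the median shift is margin here (0.9 kcal/mol of 1.1 kcal/mol): the direction carries to a further step, the size much less so.

With this step's own numbers the rule reads 41.9 kcal/mol less 1.1 kcal/mol, or 40.8 kcal/mol; the barrier computed in the conductor-like model of toluene is 42.3 kcal/mol, a distance of 1.5 kcal/mol, outside the margin; the barrier in the gas phase, left as it is, lies 0.4 kcal/mol from the value computed in the conductor-like model of toluene: nearer than the rule's estimate.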